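We begin with the first thought this drawing prompts: `C[C:9](=O)[O:5][N-:4][C:8](=[O:2])[CH2:3]c1ccoc1>>C[C:9](=O)[O-:5].c1cc([CH2:3][N:4]=[C:8]=[O:2])co1`. The forecaster reasoned that one motion should do it all: C3 should slide from C8 to N4 while the nitrogen-oxygen bond breaks and acetate departs. The step drawn here, read from left to right, is a Lossen rearrangement of an O-acyl hydroxamate anion to an isocyanate and a carboxylate ion.

Let us read the drawing slowly. On the left, N4 bears the negative charge and is bonded to C8 and to O5. C8 is a carbonyl carbon carrying O2, and it also holds the methylene carbon C3, which sits on a furan ring of five atoms. O5 belongs to the acetyl group through C9. On the right, acetate stands apart with its charge on O5, and the other product has C3 on N4 and the cumulated chain of N4, C8 and O2. So C3-N4 forms, C3-C8 breaks and N4-O5 breaks, while C8-N4 rises to a double bond.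

What should the climb cost? The forecaster reasoned that acetate should be a good leaving group, so that breaking N4-O5 should cost little once the migration begins. It reasoned that the furan ring should stabilize partial positive character on C3 during the bridging, and it expected this to help a methylene group migrate. The forecaster expected the anionic nitrogen to push electron density into the forming bond. It also expected a polar continuum to help disperse charge on the departing acetate. The forecaster judged that all of these effects should pull the barrier down.

What should the transition state look like? The forecaster pictured a three-membered arrangement of C3, C8 and N4, with the migrating carbon between its old and new partners. It expected both bonds on C3 to be stretched, with C3-N4 slightly the longer of the two. The forecaster reasoned that bond breaking and bond making should be roughly balanced, and it expected a central transition state.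

Now to the calculation, which locates a transition state with a single imaginary frequency of 505i cm-1. We take the migrating carbon and its old partner. The path opens with a C3-C8 distance of 1.54 Å at the reactant end of the path, and then the transition state has a C3-C8 distance of 1.78 Å at the transition state. The forecast of 1.95 Å for C3-C8 was 0.17 Å too long.

We turn to the new partner of the migrating carbon. The path closes with a C3-N4 distance of 1.45 Å at the product end of the path, and the transition state has a C3-N4 distance of 2.11 Å at the transition state. The forecast of 2.05 Å for C3-N4 was 0.06 Å too short, which counts as a hit. On the side of the leaving group, the path opens with an N4-O5 distance of 1.46 Å at the reactant end of the path, and the transition state has an N4-O5 distance of 2.16 Å at the transition state.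

Lengths alone leave us wanting a second measure. By bond order is meant the Wiberg bond order in the IAO basis, by charge the IAO charge, at B3LYP-D3(BJ)/ma-def2-SVP (with p functions on hydrogen). How far has each bond come? C3-N4 has made 26% of its change in bond order at the transition state; C3-C8 has made 44% of its change in bond order; N4-O5 has made 72% of its change in bond order. Bond breaking thus runs further ahead of bond making than the forecast of a rough balance suggested. Taking the three as a group, the three forming and breaking bonds have made 48% of their change in bond order on average. The blind forecast that the transition state would be central holds: the transition state is central.

Let us stay at this point on the path and look closer. Along the path the bonds change in one stage, and along the path N4-O5 changes before C3-N4. The bond order of C3-C8 at the transition state, 0.53, is larger than that of N4-O5, 0.25. Around the carbonyl carbon we find C8-N4 with a bond order of 1.77 at the transition state and C8-O2 with a bond order of 1.61. The motion of the saddle point tells the same kind of thing in its own measure: N4-O5 makes up 48% of the stretching of the three forming and breaking bonds in the imaginary mode, and C3-C8 makes up 35% of the stretching of the three forming and breaking bonds in the imaginary mode.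

Energies remain for the end of our board. What follows is electronic energy at ωB97M-V/def2-TZVP on geometries from B3LYP-D3(BJ)/ma-def2-SVP (with p functions on hydrogen) in a conductor-like polarizable continuum model of water wherever nothing else is named, with each barrier counted from the minimum at the reactant end of the path; the geometries were optimised in that medium too. The whole step has a reaction energy in electronic energy between the minima at the two ends of the path at ωB97M-V/def2-TZVP//B3LYP-D3(BJ)/ma-def2-SVP (with p functions on hydrogen) in a conductor-like polarizable continuum model of water that comes to -28.3 kcal/mol. For the climb itself, keeping the structures of the saddle point and of the minima on both sides as B3LYP-D3(BJ)/ma-def2-SVP (with p functions on hydrogen) gave them, the barrier in electronic energy above the minimum at the reactant end of the path in a conductor-like polarizable continuum model of water is 26.0 kcal/mol at B3LYP-D3(BJ)/ma-def2-SVP (with p functions on hydrogen), 22.9 kcal/mol at B3LYP-D3(BJ)/def2-TZVP, 31.4 kcal/mol at M06-2X/def2-TZVP, 28.2 kcal/mol at PBE0-D3(BJ)/def2-TZVP and 30.5 kcal/mol at ωB97M-V/def2-TZVP. The blind forecast of 21.0 kcal/mol for the barrier in electronic energy above the minimum at the reactant end of the path at ωB97M-V/def2-TZVP//B3LYP-D3(BJ)/ma-def2-SVP (with p functions on hydrogen) in a conductor-like polarizable continuum model of water was 9.5 kcal/mol too low.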